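Two new bonds have to be made in `C/[N+:3]([O-:6])=[CH:4]/c1ccc(F)cc1.c1coc([C:1]#[CH:2])n1>>C[N:3]1[O:6][CH:2]=[C:1](c2ncco2)[C@@H:4]1c1ccc(F)cc1`: C4-C1 and O6-C2. No drawn bond is broken outright. C4-N3 drops to a single bond, and the triple bond C1-C2 drops to a double bond. N3 carries the positive formal charge and O6 the negative one; both charges are gone on the right, where N3, O6, C2, C1 and C4 make up a five-membered ring. C4 keeps its fluorophenyl ring, N3 its methyl group, C2 its hydrogen, and C1 the five-membered ring that holds one oxygen and one nitrogen. The step drawn here, read from left to right, is a 1,3-dipolar cycloaddition of a nitrone to an alkyne.

Where do the structures behind the energies come from? The saddle point and the minima on both sides were optimised at B3LYP-D3(BJ)/def2-SVP, in gas phase. At the saddle point the reacting atoms form a ring of five atoms. Every other level named below is a single point on those structures.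

What does a change of level do to the barrier of this one saddle point? As the convention for what comes, the level is B3LYP-D3(BJ)/def2-SVP in the gas phase, the energies are given in electronic energy and a barrier is counted from the separated molecules, unless something else is named.

The first change swaps the basis set alone. Set against B3LYP-D3(BJ)/def2-SVP, B3LYP-D3(BJ)/6-31G(d)//B3LYP-D3(BJ)/def2-SVP moves the barrier, counted from the separated molecules, by 0.6 kcal/mol: the two values count as about the same; both barriers are in electronic energy in the gas phase.

The next level keeps that basis set and brings in another functional. Set against B3LYP-D3(BJ)/def2-SVP, M06-2X/6-31G(d)//B3LYP-D3(BJ)/def2-SVP raises the barrier, counted from the separated molecules, by 1.2 kcal/mol; both barriers are in electronic energy in the gas phase.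

The third returns to the basis set of the geometry's own level, with yet another functional. Set against B3LYP-D3(BJ)/def2-SVP, ωB97X-D/def2-SVP//B3LYP-D3(BJ)/def2-SVP raises the barrier, counted from the separated molecules, by 2.0 kcal/mol; both barriers are in electronic energy in the gas phase.

How high, then, does the barrier stand at each of these levels? The optimised structures themselves yield a barrier that comes to 4.9 kcal/mol in electronic energy above the separated molecules at B3LYP-D3(BJ)/def2-SVP in the gas phase. With the basis set exchanged, the saddle point has a barrier that comes to 4.3 kcal/mol in electronic energy above the separated molecules at B3LYP-D3(BJ)/6-31G(d)//B3LYP-D3(BJ)/def2-SVP in the gas phase. Next in line stands a barrier that comes to 6.1 kcal/mol in electronic energy above the separated molecules at M06-2X/6-31G(d)//B3LYP-D3(BJ)/def2-SVP in the gas phase. The series closes with a barrier that comes to 6.9 kcal/mol in electronic energy above the separated molecules at ωB97X-D/def2-SVP//B3LYP-D3(BJ)/def2-SVP in the gas phase.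

And how far apart do the two ends of the drawn step lie, taking the levels in the same order? The series opens with a -51.2 kcal/mol reaction energy in electronic energy between the separate, relaxed molecules of the two sides at B3LYP-D3(BJ)/def2-SVP in the gas phase. Then comes a -52.5 kcal/mol reaction energy in electronic energy between the separate, relaxed molecules of the two sides at B3LYP-D3(BJ)/6-31G(d)//B3LYP-D3(BJ)/def2-SVP in the gas phase. The third entry is a -57.6 kcal/mol reaction energy in electronic energy between the separate, relaxed molecules of the two sides at M06-2X/6-31G(d)//B3LYP-D3(BJ)/def2-SVP in the gas phase. The fourth is a -57.9 kcal/mol reaction energy in electronic energy between the separate, relaxed molecules of the two sides at ωB97X-D/def2-SVP//B3LYP-D3(BJ)/def2-SVP in the gas phase. Outside that comparison, ωB97M-V/def2-TZVP, which benchmarks usually find more accurate, gives this step a barrier of 9.2 kcal/mol and a reaction energy of -53.3 kcal/mol on the same geometries.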